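Six atoms carry every change in `C1COC(/[CH:2]=[CH:9]\[CH2:4][O:3][CH:5]=[CH2:8])O1`: C2, C9, C4, O3, C5 and C8. Read along the chain, C8 is doubly bonded to C5, C5 is joined to O3, O3 to C4, C4 to C9, and C9 is doubly bonded to C2, which bears the dioxolane ring. In the product `C1COC([C@@H:2]([CH2:8][CH:5]=[O:3])[CH:9]=[CH2:4])O1` the ends have met. C8-C2 forms and O3-C4 breaks. C5-O3 rises to a double bond, and so does C4-C9. C8-C5 drops to a single bond, and C9-C2 drops to a single bond. At the saddle point the reacting atoms form a ring of six atoms, in a boat shape.

How high is the barrier? Before any figure, what does that word stand for here? A convention has to be fixed: energies are given in electronic energy at ωB97M-V/def2-TZVP//B3LYP-D3(BJ)/def2-SVP in the gas phase, unless something else is named, and a barrier is counted from the reactant at its lowest located minimum. Under it the optimised saddle point has a barrier in electronic energy above the reactant at its lowest located minimum at ωB97M-V/def2-TZVP//B3LYP-D3(BJ)/def2-SVP in the gas phase that comes to 38.9 kcal/mol.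

Is that the only figure this saddle point allows? What happens when the nuclei are given their vibrations? For the kind of energy, going from electronic energy to electronic energy with zero-point energy at B3LYP-D3(BJ)/def2-SVP in the gas phase lowers the barrier, counted from the reactant at its lowest located minimum, by 1.7 kcal/mol. With thermal terms included, going from electronic energy to enthalpy at B3LYP-D3(BJ)/def2-SVP in the gas phase lowers the barrier, counted from the reactant at its lowest located minimum, by 1.9 kcal/mol. The free energy of activation is the difference in free energy between the saddle point and the starting minimum, with the entropy of both counted in. For that step, going from electronic energy to free energy (harmonic, 1 atm) at B3LYP-D3(BJ)/def2-SVP in the gas phase moves the barrier, counted from the reactant at its lowest located minimum, by 0.8 kcal/mol, which counts as about the same. How are the softest vibrations handled, and does the treatment show? Here going from electronic energy to free energy (low modes after Grimme, 1 atm) at B3LYP-D3(BJ)/def2-SVP in the gas phase lowers the barrier, counted from the reactant at its lowest located minimum, by 1.1 kcal/mol. Does the standard state matter for one molecule turning into one molecule? At the other standard state, going from electronic energy to free energy (low modes after Grimme, 1 M) at B3LYP-D3(BJ)/def2-SVP in the gas phase lowers the barrier, counted from the reactant at its lowest located minimum, by 1.1 kcal/mol.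

What does another functional or basis make of the same geometries? In the calculation, with the saddle point and the minima on both sides kept as optimised at B3LYP-D3(BJ)/def2-SVP, the barrier in electronic energy above the reactant at its lowest located minimum in the gas phase comes to 33.4 kcal/mol at B3LYP-D3(BJ)/def2-SVP, 31.9 kcal/mol at B3LYP-D3(BJ)/6-31G(d), 36.9 kcal/mol at PBE0-D3(BJ)/def2-SVP, 35.0 kcal/mol at PBE0-D3(BJ)/def2-TZVP and 38.9 kcal/mol at ωB97M-V/def2-TZVP. Against the geometry's own level, going from B3LYP-D3(BJ)/def2-SVP to B3LYP-D3(BJ)/6-31G(d)//B3LYP-D3(BJ)/def2-SVP, in electronic energy in the gas phase, lowers the barrier, counted from the reactant at its lowest located minimum, by 1.5 kcal/mol. Next, going from B3LYP-D3(BJ)/def2-SVP to PBE0-D3(BJ)/def2-SVP//B3LYP-D3(BJ)/def2-SVP, in electronic energy in the gas phase, raises the barrier, counted from the reactant at its lowest located minimum, by 3.5 kcal/mol, and going from B3LYP-D3(BJ)/def2-SVP to PBE0-D3(BJ)/def2-TZVP//B3LYP-D3(BJ)/def2-SVP, in electronic energy in the gas phase, raises the barrier, counted from the reactant at its lowest located minimum, by 1.6 kcal/mol.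

What does a surrounding medium do? For acetonitrile, going from the gas phase to a conductor-like polarizable continuum model of acetonitrile at B3LYP-D3(BJ)/def2-SVP, in electronic energy, lowers the barrier, counted from the reactant at its lowest located minimum, by 1.9 kcal/mol, while going from the gas phase to the SMD (solvation model based on density) continuum model of acetonitrile at B3LYP-D3(BJ)/def2-SVP, in electronic energy, lowers the barrier, counted from the reactant at its lowest located minimum, by 1.6 kcal/mol. For toluene, going from the gas phase to the SMD (solvation model based on density) continuum model of toluene at B3LYP-D3(BJ)/def2-SVP, in electronic energy, moves the barrier, counted from the reactant at its lowest located minimum, by 0.8 kcal/mol, which counts as about the same.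

Which figure belongs beside the opening one, once vibrations and soft modes are in? The same saddle point then has a barrier in free energy (low modes after Grimme, 1 atm) above the reactant at its lowest located minimum at ωB97M-V/def2-TZVP//B3LYP-D3(BJ)/def2-SVP in the gas phase that comes to 37.8 kcal/mol.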